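`CNC(=O)[C@@H:4]([C:5]#[CH:3])[O:7][CH:1]=[CH2:9]`

Here are the bonds for today: C9-C3 has to be made and O7-C4 has to be broken, as you can read from the reaction as drawn, `CNC(=O)[C@@H:4]([C:5]#[CH:3])[O:7][CH:1]=[CH2:9]>>CNC(=O)[CH:4]=[C:5]=[CH:3][CH2:9][CH:1]=[O:7]`. As drawn, from left to right, this step is a propargyl Claisen-type [3,3]-sigmatropic rearrangement to an allene. What do you have on the left? One molecule, and every reacting atom lies in it. Start at C4, a carbon with one hydrogen and three further neighbours, drawn with a defined configuration. Those neighbours are the amide carbonyl carbon, the alkyne carbon C5 and the ether oxygen O7. The amide nitrogen carries a methyl group and a hydrogen, and this amide group stands outside the reacting atoms. C5 is joined by a triple bond to C3, the alkyne end, which bears one hydrogen. O7 links C4 to a vinyl group: C1 bears one hydrogen and is joined by a double bond to C9, a methylene end. Walk along the chain from C9 and you pass C1, O7, C4 and C5 and reach C3, with the two ends still unjoined in the reactant. At the saddle point the reacting atoms form a ring of six atoms. What has to happen to the other bonds? C1-O7 rises to a double bond and C9-C1 drops to a single bond. C4-C5 rises to a double bond and C5-C3 drops to a double bond. What is new on the right? An allene runs through C4, C5 and C3, with C4 bearing the amide carbonyl carbon and one hydrogen. C3 bears its hydrogen and now C9 as well, a methylene that links the allene to C1, now an aldehyde carbon with O7 as its oxygen. The geometries come from B3LYP-D3(BJ)/def2-SVP; the barriers, electronic energies in the gas phase, count from the reactant at its lowest located minimum. -1.1 kcal/mol: by so much this step's barrier moves from B3LYP/def2-SVP, 28.2 kcal/mol, to B3LYP-D3(BJ)/def2-SVP, 27.1 kcal/mol. Eight of ten of the 112 steps of its class computed alike show a move between -3.9 kcal/mol and -1.1 kcal/mol, with a median of -2.3 kcal/mol: this step lies at the upper edge of that span. For a next step of this class computed alike: add the class's median to the barrier at B3LYP/def2-SVP and allow for 1.6 kcal/mol: so near the sum came to the barrier at B3LYP-D3(BJ)/def2-SVP in eight of ten or more of these steps. For this step too the sum came within the allowance: 25.9 kcal/mol, 1.2 kcal/mol from its barrier at B3LYP-D3(BJ)/def2-SVP.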